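How high is the barrier when a copper hydride delivers its hydrogen to an alkene held at the same metal? The answer begins with the drawing, which sets out the whole case: `[CuH:3]<-1(<-[P](C)(C)C)(<-[P](C)(C)C)<-[CH:1](Cn2ncc3n(c2=O)c(nc3C)CCC)=[CH2:4]1>>[Cu:3](<-[P](C)(C)C)([CH2:4][CH2:1]Cn1ncc2n(c1=O)c(nc2C)CCC)<-[P](C)(C)C`.

The step is the shift of a hydride from copper to the inner carbon of a bound alkene.

In the starting complex H3 sits on Cu3, and the alkene C1-C4 is held side-on at the same copper. At the start Cu3 carries two trimethylphosphine ligands. C4 is the end methylene carbon of the alkene. C1, the inner carbon, carries a methylene group tied to a ring nitrogen of a fused system, in which a six-membered ring with a carbonyl group is joined to a five-membered ring with methyl and propyl groups. That fused system plays no direct part at the metal.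

Both energies and geometries were produced by OrbMol v2 (a neural network potential); the potential was trained to reproduce ωB97M-V/def2-TZVPD, and a small network, taught at that level on copper hydride insertions that leave copper on the inner carbon and on like steps at other metals, but on none that leave copper on the end carbon, corrected both geometries and energies.

The atoms that move all lie at the metal. As the drawing has it, C1-H3 forms, and Cu3-H3 and Cu3-C1 break. Cu3 stays on C4 and keeps both phosphorus ligands, and the product is an alkyl copper with the metal on the end carbon.

The drawing leaves some matters open. Which way does the hydrogen add across the alkene? The drawing fixed the direction of addition, the calculation did not find it, and the direction that puts Cu3 on C1 is not covered here. Does the hydride have another target in the same molecule? Whether the hydride would take another group of the molecule first was not examined. Which spin state applies? The complex was treated as a singlet throughout.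

The account of shape runs through the start, the saddle point and the end, with the copper hydride bond first. At the start Cu3-H3 is 1.60 Å, at the saddle point 1.62 Å. Cu3-C1 runs from 2.20 Å at the start to 2.12 Å at the saddle, and C1-C4 passes from 1.36 Å at the start to 1.42 Å in the transition state. At the transition state C1-H3 measures 1.66 Å. Bond lengths at the end are left out, as too few were checked.

The energies complete the walk through the step.

Gas-phase electronic energy is meant, counted from the starting minimum.

The path from the starting complex takes a climb of 8.8 kcal/mol to the saddle point.

The barrier is that of one starting conformer.

The profile also holds a barrier that comes to 22.3 kcal/mol for the way back. The second minimum sits 13.5 kcal/mol below the first. The electronic energies contain no zero-point energy, while a hydrogen moves in this step.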